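How does this step run, and what does it cost: `C[Si](C)(C)Oc1cn[c:2]([N:5]=[N+:9]=[N-:8])[n:7]c1>>C[Si](C)(C)Oc1cn[c:2]2[n:5][n:9][n:8][n:7]2c1`?

The forecaster pictured the azide bending toward N7 and the new bond forming from that bent shape. Look at the drawing with that picture in mind. The chain N5, N9, N8 hangs on C2, and N7 is the ring nitrogen beside C2. The new bond N7-N8 closes a ring that runs through C2, N5, N9 and N8. The product has a five-membered ring fused onto the six-membered one. The ring carbon opposite C2 bears the oxygen of the trimethylsilyl group.

What would someone holding only these drawings say next? The forecaster judged N7 to be the nucleophilic partner, and it reasoned that the lone pair there would govern the ease of closure. The oxygen should enrich the ring a little and make N7 a readier nucleophile. N8 was thought to be electrophilic once the azide had bent. The forecaster reasoned that the electron-poor ring would keep the azide conjugated and planar, so the bent geometry should be readily reached. The forecaster assumed that entropy would change little in a closure within one molecule, and it judged closures of this sort to be facile. The forecaster expected the forming bond at the saddle point to be clearly shorter than the nonbonded contact in the bent azide and clearly longer than the finished single bond. The forecaster pictured a partly bent azide and a slightly perturbed ring, and it concluded that the transition state would sit about midway between the two ends.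

Now let us go through the calculation, one item at a time. As drawn, from left to right, this step is an azide-tetrazole ring closure. What follows is free energy (harmonic, 1 M) at ωB97M-V/def2-TZVP on geometries from B3LYP-D3(BJ)/def2-SVP in the gas phase, with each barrier counted from the minimum at the reactant end of the path, wherever nothing else is named.

Take the height of the climb to begin with. The open azide faces a barrier of 24.5 kcal/mol at ωB97M-V/def2-TZVP//B3LYP-D3(BJ)/def2-SVP in the gas phase, in free energy (harmonic, 1 M), above the minimum at the reactant end of the path. The blind forecast of 19.0 kcal/mol for the barrier in free energy (harmonic, 1 M) above the minimum at the reactant end of the path at ωB97M-V/def2-TZVP//B3LYP-D3(BJ)/def2-SVP in the gas phase proved 5.5 kcal/mol too low. The closure as drawn comes with a reaction energy of 2.1 kcal/mol at ωB97M-V/def2-TZVP//B3LYP-D3(BJ)/def2-SVP in the gas phase, in free energy (harmonic, 1 M), between the minima at the two ends of the path.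

Now go to the saddle point and look at the bond that is forming. The optimised structure has N7-N8 measuring 1.93 Å at the transition state. The forecast of 2.05 Å for N7-N8 proved 0.12 Å too long, which counts as a hit. The finished ring has N7-N8 measuring 1.34 Å at the product end of the path.

One question remains, and it needs a measure of the electrons. The charges are IAO charges and the bond orders are of Wiberg's kind, in the IAO basis, at B3LYP-D3(BJ)/def2-SVP. The two atoms due to join carry -0.32 e on N7 at the reactant end of the path beside -0.14 e on N8. The climb leaves them with -0.19 e on N7 at the transition state beside -0.08 e on N8. The saddle point also carries an N7-N8 bond order of 0.48, beside a C2-N5 bond order of 1.19 and an N9-N8 bond order of 2.05. N7-N8 stands at 39% of its change in bond order. Along the path the bonds change in one stage. That brings us to the look of the saddle point: the blind forecast that the transition state would be central does not hold: the transition state is early.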